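Question: for the ring closure `C[C:4](=[CH2:2])[C:5](Cl)=[CH2:6].[CH2:3]=[O:8]>>C[C:4]1=[C:5](Cl)[CH2:6][O:8][CH2:3][CH2:2]1`, what does the phrase "the barrier" stand for, and how does its value depend on the kind of energy and on the starting point of the count?

Answer. Begin with the structures as drawn. In `C[C:4](=[CH2:2])[C:5](Cl)=[CH2:6]` the two inner carbons carry the substituents: a methyl group sits on C4 and a chlorine on C5, while C2 and C6 are unsubstituted methylene ends. The partner `[CH2:3]=[O:8]` has only hydrogens on C3 beside the oxygen O8. Two bonds form, C2-C3 and C6-O8, and the product `C[C:4]1=[C:5](Cl)[CH2:6][O:8][CH2:3][CH2:2]1` is a six-membered ring with one oxygen in it. C2-C4 drops to a single bond, C5-C6 drops to a single bond and C3-O8 drops to a single bond, while C4-C5 rises to a double bond. All of this passes through one saddle point. How high does it lie, in which kind of energy, and counted from where?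

A convention comes before any value: energies are given in electronic energy at ωB97M-V/def2-TZVP//B3LYP-D3(BJ)/def2-SVP in the gas phase, unless something else is named, and a barrier is counted from the separated molecules. On that footing the calculation finds a barrier in electronic energy above the separated molecules at ωB97M-V/def2-TZVP//B3LYP-D3(BJ)/def2-SVP in the gas phase that comes to 22.3 kcal/mol.

Now the kind of energy. Zero-point energy is the vibrational energy that a molecule keeps even in its lowest vibrational state. With it included, the saddle point has a barrier in electronic energy with zero-point energy above the separated molecules at ωB97M-V/def2-TZVP//B3LYP-D3(BJ)/def2-SVP in the gas phase that comes to 24.6 kcal/mol. The next kind is the enthalpy, for which the result is a barrier in enthalpy above the separated molecules at ωB97M-V/def2-TZVP//B3LYP-D3(BJ)/def2-SVP in the gas phase that comes to 23.5 kcal/mol. Then comes the harmonic free energy, with a barrier in free energy (harmonic, 1 atm) above the separated molecules at ωB97M-V/def2-TZVP//B3LYP-D3(BJ)/def2-SVP in the gas phase that comes to 36.0 kcal/mol. What does another treatment of the low modes do to this value? It leads to a barrier in free energy (low modes after Grimme, 1 atm) above the separated molecules at ωB97M-V/def2-TZVP//B3LYP-D3(BJ)/def2-SVP in the gas phase that comes to 36.0 kcal/mol. What does the standard state do? With the same treatment of the low modes, the other standard state brings a barrier in free energy (low modes after Grimme, 1 M) above the separated molecules at ωB97M-V/def2-TZVP//B3LYP-D3(BJ)/def2-SVP in the gas phase that comes to 34.1 kcal/mol.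

Now the starting point of the count. From where else can the height of this saddle point be counted? The optimised structures yield a barrier in electronic energy above the complex of the two partners at ωB97M-V/def2-TZVP//B3LYP-D3(BJ)/def2-SVP in the gas phase that comes to 24.1 kcal/mol. The same starting point also serves for a barrier in free energy (low modes after Grimme, 1 atm) above the complex of the two partners at ωB97M-V/def2-TZVP//B3LYP-D3(BJ)/def2-SVP in the gas phase that comes to 28.0 kcal/mol. How far apart do the two zeros lie? In the calculation, counted from the complex of the two partners the barrier in electronic energy at B3LYP-D3(BJ)/def2-SVP in the gas phase is 3.3 kcal/mol higher than counted from the separated molecules. One caution: in a basis of this size each partner borrows the other's basis functions once the two are close, which lowers the complex and the transition state by a few kcal/mol against the separated molecules (basis-set superposition).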